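Student: When somebody quotes "the barrier" for this rearrangement, which number do they mean?

Tutor: Begin with the ring of atoms in which the bonds change. In `C1CC1[C:2](=[CH2:7])[CH2:8][CH2:6][C:9](C1CC1)=[CH2:1]` the chain runs C7, C2, C8, C6, C9, C1. C7 and C1 are the two methylene ends of the double bonds, and C8 and C6 are the two saturated carbons in the middle. C2 and C9 each carry a cyclopropyl group. At the saddle point these six atoms close into a ring of six, and the calculation finds it in a boat shape.

Now follow the bonds as drawn. C7-C1 forms. C8-C6 breaks. C7-C2 drops to a single bond, and so does C9-C1. C2-C8 rises to a double bond, and so does C6-C9. The product `C1CC1[C:2]([CH2:7][CH2:1][C:9](C1CC1)=[CH2:6])=[CH2:8]` is the same molecule as the reactant, with the carbons in exchanged roles.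

One saddle point, then. How high does it lie, from where is the height counted, and does the answer depend on the level that is asked?

A convention comes before any energy: unless something else is named, an energy here is an electronic energy at ωB97M-V/def2-TZVP on geometries from B3LYP-D3(BJ)/def2-SVP in the gas phase, and a barrier is counted from the reactant at its lowest located minimum.

Under that convention the calculation gives a 45.5 kcal/mol barrier in electronic energy above the reactant at its lowest located minimum at ωB97M-V/def2-TZVP//B3LYP-D3(BJ)/def2-SVP in the gas phase.

The starting point of the count is one thing that can be changed. Following the path back from the saddle point leads to a minimum of its own, and counting from there yields a 42.9 kcal/mol barrier in electronic energy above the minimum at the reactant end of the path at ωB97M-V/def2-TZVP//B3LYP-D3(BJ)/def2-SVP in the gas phase.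

The level is the other. Keeping the structures as they are, on the geometries optimised at B3LYP-D3(BJ)/def2-SVP, the saddle point's and those of the minima on both sides, the barrier in electronic energy above the reactant at its lowest located minimum in the gas phase comes to 39.0 kcal/mol at B3LYP-D3(BJ)/def2-SVP, 38.9 kcal/mol at B3LYP-D3(BJ)/6-31G(d), 45.8 kcal/mol at ωB97X-D/6-311+G(d,p), 45.9 kcal/mol at ωB97X-D/def2-TZVP and 45.5 kcal/mol at ωB97M-V/def2-TZVP.

Each of these can also be read as a shift against the level of the geometries. For the other small basis, set against B3LYP-D3(BJ)/def2-SVP, B3LYP-D3(BJ)/6-31G(d)//B3LYP-D3(BJ)/def2-SVP moves the barrier, counted from the reactant at its lowest located minimum, by 0.1 kcal/mol, which counts as about the same, both in electronic energy in the gas phase. Next, set against B3LYP-D3(BJ)/def2-SVP, ωB97X-D/6-311+G(d,p)//B3LYP-D3(BJ)/def2-SVP raises the barrier, counted from the reactant at its lowest located minimum, by 6.8 kcal/mol, both in electronic energy in the gas phase. Finally, set against B3LYP-D3(BJ)/def2-SVP, ωB97X-D/def2-TZVP//B3LYP-D3(BJ)/def2-SVP raises the barrier, counted from the reactant at its lowest located minimum, by 6.9 kcal/mol, both in electronic energy in the gas phase.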